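`Fc1c(F)c(F)c(/[CH:6]=[S+:1]/[O-:4])c(F)c1F.CS[CH:2]=[CH2:8]>>CS[C@H:2]1[C@@H:6](c2c(F)c(F)c(F)c(F)c2F)[S:1][O:4][CH2:8]1`

`Fc1cc(F)cc(/[CH:6]=[S+:1]/[O-:4])c1.CS[CH:2]=[CH2:8]>>CS[C@@H:2]1[C@H:6](c2cc(F)cc(F)c2)[S:1][O:4][CH2:8]1`

The two reactions shown share their class: either one, taken from left to right as drawn, is a 1,3-dipolar cycloaddition of a sulfine (a thiocarbonyl oxide) to an alkene.

Both left-hand sides hold the same alkene, methyl vinyl sulfide, whose C2 carries the methylthio group and whose C8 is a methylene end. Both also hold a sulfine in which C6 is double-bonded to S1 and S1 carries O4. The drawing puts a formal positive charge on S1 and a formal negative charge on O4. Each right-hand side is one molecule with a saturated ring of five atoms, joined in the sequence C6, S1, O4, C8, C2. Two bonds form in both reactions: C6-C2 and O4-C8. C6-S1 drops to a single bond, C2-C8 drops to a single bond, and the two formal charges are gone from the right-hand side. The one group that is changed stands on C6. In the pentafluorophenyl member it is a pentafluorophenyl group, and in the 3,5-difluorophenyl member it is a 3,5-difluorophenyl group. On both sides of each reaction a ring carbon of this group is bonded directly to C6, an atom whose bonds change; on the right-hand side C6 is a ring member between C2 and S1. The atoms that tell the two groups apart lie further off. At the two positions flanking the carbon bonded to C6, and at the position opposite it, the pentafluorophenyl member carries fluorine and the 3,5-difluorophenyl member carries hydrogen.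

Either member's reaction energy is a difference between the separate, relaxed molecules of the two sides: right-hand side less left-hand side; a difference of 1.0 kcal/mol or less is too close to call; above that, the lower reaction energy is the more negative or less positive one; gas phase and electronic energy are common to the four reaction energies; the same structures, those optimised at B3LYP-D3(BJ)/def2-SVP, are used at both levels. At B3LYP-D3(BJ)/def2-SVP, -37.6 kcal/mol is computed as the reaction energy of the pentafluorophenyl member, -40.2 kcal/mol as that of the 3,5-difluorophenyl member; the two differ by 2.6 kcal/mol, with the 3,5-difluorophenyl member the lower. The reaction energies at B3LYP-D3(BJ)/def2-TZVP are -20.1 kcal/mol (the pentafluorophenyl member) and -23.4 kcal/mol (the 3,5-difluorophenyl member); the difference comes to 3.3 kcal/mol, and the lower value belongs to the 3,5-difluorophenyl member. Subtracting the pentafluorophenyl member's reaction energy from the 3,5-difluorophenyl member's gives the energy of a formal exchange: the 3,5-difluorophenyl member's reaction forwards, the pentafluorophenyl member's backwards. Between B3LYP-D3(BJ)/def2-SVP and B3LYP-D3(BJ)/def2-TZVP the shifts in reaction energy are +17.5 kcal/mol for the pentafluorophenyl member, +16.8 kcal/mol for the 3,5-difluorophenyl member; with its sign, the difference is -2.6 kcal/mol before and -3.3 kcal/mol after the change, 0.7 kcal/mol apart. For this class the count runs over 480 pairs, which draw on 376 reactions: a reaction energy shifts by 18.3 kcal/mol in the median, a difference by 0.6 kcal/mol (sizes only); eight in ten differences change by 1.5 kcal/mol at most; 374 pairs can be ranked at B3LYP-D3(BJ)/def2-SVP, and at B3LYP-D3(BJ)/def2-TZVP the ranking is unchanged in 329, reversed in 2 and lost, as too close, in 43; this pair was itself counted. Looking ahead to the next pair of this class, estimate the difference at B3LYP-D3(BJ)/def2-TZVP by the one at B3LYP-D3(BJ)/def2-SVP; eight times out of ten the two lie within 1.5 kcal/mol; the lower member stays the lower in 329 of 374 pairs that can be ranked; the 0.6 kcal/mol of a difference compares with 18.3 kcal/mol for a reaction energy on its own: at least double; the 1.5 kcal/mol reflects how the differences scatter, not how accurate either level is. This pair's own difference changes by 0.7 kcal/mol between the two settings, within the rule's 1.5 kcal/mol; and the 3,5-difluorophenyl member keeps the lower reaction energy from B3LYP-D3(BJ)/def2-SVP to B3LYP-D3(BJ)/def2-TZVP.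

How often such an estimate holds was counted on some computed cases of the class; for further cases it may hold less often.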